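In `CC(C)(C)[C:2](C)(C)[C:5](=O)[N-:3][Cl:9]>>CC(C)(C)[C:2](C)(C)[N:3]=[C:5]=O.[Cl-:9]`, what holds the migrating carbon C2 at the saddle point: C5, N3 or both? As drawn, from left to right, this step is a Hofmann rearrangement of an N-haloamide anion to an isocyanate and a halide ion.

Let us read the drawing slowly. C2 carries two methyl groups and a tert-butyl group, and its fourth bond goes to the carbonyl carbon C5. N3 bears the negative charge and the chlorine, Cl9. On the way to the isocyanate, C2-N3 forms, C2-C5 breaks and N3-Cl9 breaks, while C5-N3 rises to a double bond. So we have a lot of questions for one drawing. Do we meet an intermediate along the way? How far has the new bond come, compared with the two being lost?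

We take the shape of the path now: the path runs in one stage, and the saddle point has a single imaginary frequency of 425i cm-1. What does that mode move? N3-Cl9 makes up 46% of the stretching of the three forming and breaking bonds in the imaginary mode, and C2-C5 makes up 43% of the stretching of the three forming and breaking bonds in the imaginary mode. For the new bond, C2-N3 makes up 11% of the stretching of the three forming and breaking bonds in the imaginary mode.

Now the geometry. The anion has C2-C5 measuring 1.57 Å at the reactant end of the path and N3-Cl9 measuring 1.82 Å. At the saddle point we read 2.26 Å for C2-N3 and 1.83 Å for C2-C5 and 2.37 Å for N3-Cl9 at the transition state.

Lengths alone leave our opening question open, so we need a measure of bonding. Here, bond orders are Wiberg bond orders in the IAO basis and charges are IAO charges, at B3LYP-D3(BJ)/ma-def2-SVP (with p functions on hydrogen). C5 and N3 both hold C2: the structure has C2-C5 with a bond order of 0.53 at the transition state and C2-N3 with a bond order of 0.19. Around N3 we find N3-Cl9 with a bond order of 0.36 and C5-N3 with a bond order of 1.78.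

How far has each bond travelled? N3-Cl9 has covered 60% of the way to its product bond order, and C2-C5 has covered 41% of the way to its product bond order. For the new bond, C2-N3 has covered 19% of the way to its product bond order. As for the sequence, along the path C2-C5 changes before C2-N3, and along the path C2-N3 lags behind N3-Cl9.

How much of the departing charge has reached the chlorine by then? The anion has a charge of -0.16 e on Cl9 at the reactant end of the path, and the saddle point has a charge of -0.67 e on Cl9 at the transition state. On the atom it leaves, we compare a charge of -0.53 e on N3 at the reactant end of the path with a charge of -0.34 e on N3 at the transition state.

Where between the two ends does this structure lie? The saddle point is central, and on average the three forming and breaking bonds stand at 40% of their change in bond order at the transition state.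

That leaves the energies. Before we quote any: unless the sentence names something else, read every energy as free energy (low modes after Grimme, 1 M) at ωB97M-V/def2-TZVP on geometries from B3LYP-D3(BJ)/ma-def2-SVP (with p functions on hydrogen) in a conductor-like polarizable continuum model of water and every barrier as measured from the minimum at the reactant end of the path; the geometries were optimised in that medium too. How high is the climb? The calculation gives an 18.4 kcal/mol barrier above the minimum at the reactant end of the path, in free energy (low modes after Grimme, 1 M) at ωB97M-V/def2-TZVP//B3LYP-D3(BJ)/ma-def2-SVP (with p functions on hydrogen) in a conductor-like polarizable continuum model of water. And where does the step end, with the isocyanate and the chloride ion apart? It closes with a reaction energy of -47.6 kcal/mol between the minima at the two ends of the path, in free energy (low modes after Grimme, 1 M) at ωB97M-V/def2-TZVP//B3LYP-D3(BJ)/ma-def2-SVP (with p functions on hydrogen) in a conductor-like polarizable continuum model of water.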